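In `CC(=O)[CH:9]=[N+:5]=[N-:3].CC[CH:1]=[S:6]>>CC[C@@H:1]1[N:3]=[N:5][C@H:9](C(C)=O)[S:6]1`, an acetyl group sits on the diazo carbon C9 and an ethyl group on the thiocarbonyl carbon C1, and each of these two carbons bears one hydrogen. As drawn, from left to right, this step is a 1,3-dipolar cycloaddition of a diazo compound to a thiocarbonyl group. The diazo compound `CC(=O)[CH:9]=[N+:5]=[N-:3]` has C9 double-bonded to N5, which carries a formal positive charge, and N5 double-bonded to the terminal N3, which carries a formal negative charge. The thiocarbonyl compound `CC[CH:1]=[S:6]` is a thioaldehyde, with C1 double-bonded to S6. Two bonds form: C9-S6 joins the diazo carbon to sulfur, and N3-C1 joins the terminal nitrogen to the thiocarbonyl carbon. C9-N5 drops to a single bond, and S6-C1 drops to a single bond. The product `CC[C@@H:1]1[N:3]=[N:5][C@H:9](C(C)=O)[S:6]1` is a five-membered ring of S6, C1, N3, N5 and C9, with a double bond between N3 and N5 and no formal charges. C1 and C9 are ring carbons, each attached to sulfur and to nitrogen, and each drawn with a defined configuration. No structure was relaxed in a solvent model: each such model acts on the gas-phase geometries as they are; barriers are heights above the separated molecules; the level is B3LYP-D3(BJ)/def2-SVP throughout, and the kind of energy is electronic. This step has a barrier of 3.8 kcal/mol in the gas phase and one of 5.8 kcal/mol in a conductor-like polarizable continuum model of acetonitrile, and the shift is +2.0 kcal/mol. In the class as counted, 46 steps, the shift of the barrier has +1.8 kcal/mol as its median and +0.8 kcal/mol to +2.6 kcal/mol as the span of eight in ten; this step is one of the counted; it lies within that span. Turning to a further step of this class, its barrier in the gas phase plus 1.8 kcal/mol stands for the one in the conductor-like model of acetonitrile, plus or minus 1.0 kcal/mol, the span's greatest distance from the median; the margin speaks of the shift alone and leaves open whether the continuum model is right; more than half of the median shift is margin here (1.0 kcal/mol of 1.8 kcal/mol): the direction carries to a further step, the size much less so. On the present step 3.8 kcal/mol plus 1.8 kcal/mol comes out at 5.6 kcal/mol, beside 5.8 kcal/mol computed in the conductor-like model of acetonitrile, so that 0.2 kcal/mol lies between the two, inside the margin; the barrier in the gas phase, left as it is, lies 2.0 kcal/mol from the value computed in the conductor-like model of acetonitrile.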